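What could the forecaster see, and what not? It saw the drawn structures, the list of changing bonds and the method. It saw no energy, no length and no bond order. The reaction is `[H]/[N:2]=[N:4]\[C:9](O)=[O:1]>>O[c:9]1[o:1][nH:2][n:4]1`. In the reactant `[H]/[N:2]=[N:4]\[C:9](=[O:1])O` the chain runs from N2 by way of N4 and C9 to O1, and C9 carries a hydroxyl group as well. In the product `O[c:9]1[n:4][nH:2][o:1]1` the same four atoms make a four-membered ring, so the one bond that forms is N2-O1.

What has to be known for a barrier? The forecaster reasoned that the height of the product must be judged before anything else. It expected the ring to lie high above the reactant, because a small ring with a weak nitrogen-oxygen bond would replace the strong carbonyl group of the acid and the double bond between the two nitrogen atoms. It thought that the hydroxyl group would give back only part of what the carbonyl group had drawn from it. The forecaster argued that opening such a ring again should cost only a small amount, so that the forward barrier should stand a short distance above the reaction energy.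

What has to be known for the geometry? The forecaster reasoned that a step so costly in energy should have a transition state that looks like the ring. It therefore expected the contact between the chain's two outer atoms to be close to the length of the finished bond, and it guessed a late transition state.

The energies are electronic energies at B3LYP-D3/TZVP in the gas phase, each side as the set optimised it: the energies and the saddle point come from the RGD1 data set, which assigned the saddle point to this reaction with a trained classifier and reports no path followed from it at a DFT level. Ours are the bond orders (Wiberg, IAO basis) and the IAO charges, at B3LYP-D3(BJ)/def2-SVP on the set's geometries.

How high does the product lie? The optimised structures yield a reaction energy that comes to 51.1 kcal/mol. What does the way back cost? For the ring opening there is a reverse barrier above the product that comes to 12.5 kcal/mol. What, then, is the forward climb? The calculation finds a 63.6 kcal/mol barrier above the reactant. On this height: the blind forecast of 60.0 kcal/mol for the barrier was 3.6 kcal/mol too low.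

Where do the two chain ends stand at the saddle point? The reacting atoms form a ring of four there, with N2-O1 at 1.91 Å at the transition state. The forecast of 1.85 Å for N2-O1 was 0.06 Å too short, which counts as a hit.

A length alone does not say how much of a bond there is, and so the bond orders are asked next. The new contact appears as N2-O1 with a bond order of 0.55. Around the ring come N4-N2 with a bond order of 1.32, C9-N4 with a bond order of 1.45 and C9-O1 with a bond order of 1.26. As a share of the whole change, N2-O1 stands at 55% of its change in bond order. As for the look of the saddle point, the blind forecast that the transition state would be late does not hold: the saddle point is central.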